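The step as drawn is `Br[C:3]([CH:6]=[CH2:4])=[CH2:8].CN(C)C(=O)C[CH:2]=[O:7]>>CN(C)C(=O)C[C@H:2]1[CH2:8][C:3](Br)=[CH:6][CH2:4][O:7]1`. On the one side, bromine sits on C3, next to the methylene end C8, while C6 carries a hydrogen and stands next to the other methylene end, C4. On the other side, the aldehyde carbon C2 bears a hydrogen and a methylene group that leads on to the dimethylamide group, and O7 is the aldehyde oxygen. Two bonds must form: C8-C2 and C4-O7. C3-C6 rises to a double bond. C8-C3, C6-C4 and C2-O7 each drop to a single bond. The product holds a six-membered ring of C2, C8, C3, C6, C4 and O7, with bromine still on C3.

As drawn, from left to right, this step is a hetero-Diels-Alder reaction of a diene with a heterodienophile.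

The saddle point and the minima on both sides were optimised at B3LYP-D3(BJ)/def2-SVP, and every other level taken up here is a single point on those structures. At the saddle point the reacting atoms form a ring of six atoms, and its shape is exo. This discussion concerns this one saddle point and passes no verdict on any level. How high is the barrier, and how far does that number differ from one level to another? What energy separates the two sides at each level? Here the level is B3LYP-D3(BJ)/def2-SVP in the gas phase, energies are told in electronic energy and a barrier is measured from the separated molecules, save where something else is named.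

Begin with the shifts. The basis set stays in place for the step to B3LYP/def2-SVP. Set against B3LYP-D3(BJ)/def2-SVP, B3LYP/def2-SVP//B3LYP-D3(BJ)/def2-SVP raises the barrier, counted from the separated molecules, by 8.5 kcal/mol; both barriers are in electronic energy in the gas phase. Next the basis set changes and the rest of the name stays, which leads to B3LYP-D3(BJ)/6-31G(d). Set against B3LYP-D3(BJ)/def2-SVP, B3LYP-D3(BJ)/6-31G(d)//B3LYP-D3(BJ)/def2-SVP moves the barrier, counted from the separated molecules, by 0.8 kcal/mol: the two values count as about the same; both barriers are in electronic energy in the gas phase. A new functional enters with M06-2X/6-31G(d), on that same basis set. Set against B3LYP-D3(BJ)/def2-SVP, M06-2X/6-31G(d)//B3LYP-D3(BJ)/def2-SVP raises the barrier, counted from the separated molecules, by 2.4 kcal/mol; both barriers are in electronic energy in the gas phase. The same functional on the other basis set of the group is M06-2X/def2-TZVP. Set against B3LYP-D3(BJ)/def2-SVP, M06-2X/def2-TZVP//B3LYP-D3(BJ)/def2-SVP raises the barrier, counted from the separated molecules, by 7.1 kcal/mol; both barriers are in electronic energy in the gas phase. That basis set stays for ωB97M-V/def2-TZVP, which brings one further functional. Set against B3LYP-D3(BJ)/def2-SVP, ωB97M-V/def2-TZVP//B3LYP-D3(BJ)/def2-SVP raises the barrier, counted from the separated molecules, by 6.5 kcal/mol; both barriers are in electronic energy in the gas phase.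

Now the barriers themselves, in the same order of levels, opening with the geometry's own level. Keeping the structures of the saddle point and of the minima on both sides as B3LYP-D3(BJ)/def2-SVP gave them, the barrier in electronic energy above the separated molecules in the gas phase is 15.4 kcal/mol at B3LYP-D3(BJ)/def2-SVP, 23.9 kcal/mol at B3LYP/def2-SVP, 14.6 kcal/mol at B3LYP-D3(BJ)/6-31G(d), 17.8 kcal/mol at M06-2X/6-31G(d), 22.5 kcal/mol at M06-2X/def2-TZVP and 21.9 kcal/mol at ωB97M-V/def2-TZVP.

The two ends of the path remain, and each value again carries its level. The calculation arrives at a -29.5 kcal/mol reaction energy at B3LYP-D3(BJ)/def2-SVP in the gas phase, in electronic energy, between the separate, relaxed molecules of the two sides. Beside it stands a -24.1 kcal/mol reaction energy at B3LYP/def2-SVP//B3LYP-D3(BJ)/def2-SVP in the gas phase, in electronic energy, between the separate, relaxed molecules of the two sides. Next comes a -29.8 kcal/mol reaction energy at B3LYP-D3(BJ)/6-31G(d)//B3LYP-D3(BJ)/def2-SVP in the gas phase, in electronic energy, between the separate, relaxed molecules of the two sides. Then come a -36.4 kcal/mol reaction energy at M06-2X/6-31G(d)//B3LYP-D3(BJ)/def2-SVP in the gas phase, in electronic energy, between the separate, relaxed molecules of the two sides and a -30.6 kcal/mol reaction energy at M06-2X/def2-TZVP//B3LYP-D3(BJ)/def2-SVP in the gas phase, in electronic energy, between the separate, relaxed molecules of the two sides. The series closes with a -30.2 kcal/mol reaction energy at ωB97M-V/def2-TZVP//B3LYP-D3(BJ)/def2-SVP in the gas phase, in electronic energy, between the separate, relaxed molecules of the two sides.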